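Start with the groups on the reacting atoms, which you can read off this drawing: `[H]/N=[CH:4]/[NH:5]/[CH:1]=[N:6]/O>>[H]/N=[CH:4]/[N:6](O)/[CH:1]=[N:5]/[H]`. A class here gathers steps in which the same bonds change; in this step a carbon-nitrogen bond forms, a carbon-nitrogen bond breaks, a carbon-nitrogen single bond becomes a double bond and a carbon-nitrogen double bond becomes a single bond; its fellow members are steps that start from one molecule, from two public data sets, recomputed here. The sorting looks at the changing bonds and at which of them share an atom, at nothing beyond in the molecule; the members hold up to 9 non-hydrogen atoms. What does the reactant look like? It is an open chain. C4 carries one hydrogen and a double bond to an unlabelled terminal nitrogen, which has a hydrogen of its own. N5 bears one hydrogen and links C4 to C1. C1 also carries one hydrogen, and it has a double bond to N6. N6 bears a hydroxyl group. How far apart are the two atoms that have to meet? C4 and N6 stand three bonds apart along the chain, through N5 and C1. Which bonds change? C4-N6 forms and N5-C4 breaks in the same step, while N5-C1 rises to a double bond and C1-N6 drops to a single bond. At the saddle point, C4, N5, C1 and N6 form a ring of four atoms. And what is new in the product? N6 now bears C4, C1 and the hydroxyl group, all through single bonds, and stands in the middle of the chain with an imine arm on each side. N5 now stands at the end of one arm, with its hydrogen and a double bond to C1. Barriers from the minimum at the reactant end of the path, in electronic energy, in the gas phase, on geometries optimised at B3LYP-D3(BJ)/def2-SVP. At B3LYP/def2-SVP this step's barrier is 57.0 kcal/mol, at B3LYP-D3(BJ)/def2-SVP 56.2 kcal/mol: a move by -0.8 kcal/mol. For that change the class's median is 0.0 kcal/mol over 83 steps computed alike; eight of ten lie between -0.8 kcal/mol and +0.7 kcal/mol; this step lies at the lower edge of that span. The class's median move is small, 0.0 kcal/mol, so it is the allowance that counts; take the barrier at B3LYP/def2-SVP of a next step computed alike and add the median of its class; the barrier at B3LYP-D3(BJ)/def2-SVP should lie within 0.8 kcal/mol of that: in the class itself that held for eight of ten or more of the steps. If nothing is added, this step's barrier at B3LYP/def2-SVP is 0.8 kcal/mol off the one at B3LYP-D3(BJ)/def2-SVP; the class's median added gives a sum of 57.0 kcal/mol, 0.8 kcal/mol away: within the allowance. This step is one of the 83 steps counted.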